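`COC(OC)[S@:1](=O)[O:6][CH2:5][C:3](Cl)=[CH2:9]`

Let's look at the board. Sulfur S1 carries an oxo oxygen, a dimethoxymethyl group and O6. From O6 the chain runs to the methylene C5, then to C3, which bears the chlorine, and C3 is double-bonded to the terminal methylene C9. Here is the step as drawn: `COC(OC)[S@:1](=O)[O:6][CH2:5][C:3](Cl)=[CH2:9]>>COC(OC)[S:1](=O)([CH2:9][C:3](Cl)=[CH2:5])=[O:6]`. As drawn, from left to right, this step is a [2,3] rearrangement of an allyl sulfinate to an allyl sulfone.

Reading across, we see the C9-S1 bond form and the C5-O6 bond break. The C3-C5 bond rises to a double bond, the C9-C3 bond drops to a single bond, and the O6-S1 bond gains double-bond character. At the transition state the reacting atoms form a ring of five atoms: S1, O6, C5, C3 and C9.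

What do we ask of this step? How high is the saddle point above the reactant? And when a colleague quotes the barrier, which number is meant, and how far apart do the candidates stand?

Before any number goes up, we fix our ground rules. The setting, unless another is named: electronic energy, ωB97M-V/def2-TZVP//B3LYP-D3(BJ)/def2-SVP, the gas phase, with a barrier measured from the reactant at its lowest located minimum. On the board we write a barrier of 37.7 kcal/mol in electronic energy above the reactant at its lowest located minimum at ωB97M-V/def2-TZVP//B3LYP-D3(BJ)/def2-SVP in the gas phase.

Now we walk through the kinds of energy, one at a time, for this same saddle point. Zero-point energy brings us to a barrier of 36.4 kcal/mol in electronic energy with zero-point energy above the reactant at its lowest located minimum at ωB97M-V/def2-TZVP//B3LYP-D3(BJ)/def2-SVP in the gas phase. The enthalpy of activation is the heat content of the saddle point minus that of the reactant, with zero-point and thermal vibrational energy included in both. Our next line carries a barrier of 36.1 kcal/mol in enthalpy above the reactant at its lowest located minimum at ωB97M-V/def2-TZVP//B3LYP-D3(BJ)/def2-SVP in the gas phase. The harmonic treatment of free energy puts down a barrier of 37.2 kcal/mol in free energy (harmonic, 1 atm) above the reactant at its lowest located minimum at ωB97M-V/def2-TZVP//B3LYP-D3(BJ)/def2-SVP in the gas phase. Changing the standard state, we write a barrier of 37.2 kcal/mol in free energy (harmonic, 1 M) above the reactant at its lowest located minimum at ωB97M-V/def2-TZVP//B3LYP-D3(BJ)/def2-SVP in the gas phase. With the low modes treated after Grimme, we have a barrier of 36.8 kcal/mol in free energy (low modes after Grimme, 1 atm) above the reactant at its lowest located minimum at ωB97M-V/def2-TZVP//B3LYP-D3(BJ)/def2-SVP in the gas phase. The same change of standard state gives a barrier of 36.8 kcal/mol in free energy (low modes after Grimme, 1 M) above the reactant at its lowest located minimum at ωB97M-V/def2-TZVP//B3LYP-D3(BJ)/def2-SVP in the gas phase.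

We can ask the same question at the level of the geometries. At B3LYP-D3(BJ)/def2-SVP in the gas phase, electronic energy with zero-point energy in place of electronic energy lowers the barrier, counted from the reactant at its lowest located minimum, by 1.3 kcal/mol. At B3LYP-D3(BJ)/def2-SVP in the gas phase, enthalpy in place of electronic energy lowers the barrier, counted from the reactant at its lowest located minimum, by 1.6 kcal/mol. At B3LYP-D3(BJ)/def2-SVP in the gas phase, free energy (harmonic, 1 atm) in place of electronic energy moves the barrier, counted from the reactant at its lowest located minimum, by 0.5 kcal/mol: the two values count as about the same. At B3LYP-D3(BJ)/def2-SVP in the gas phase, free energy (low modes after Grimme, 1 atm) in place of electronic energy moves the barrier, counted from the reactant at its lowest located minimum, by 0.9 kcal/mol: the two values count as about the same.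

Now we hold the geometries still and change the method. With the saddle point and the minima on both sides kept as optimised at B3LYP-D3(BJ)/def2-SVP, the barrier in electronic energy above the reactant at its lowest located minimum in the gas phase comes to 32.8 kcal/mol at B3LYP-D3(BJ)/def2-SVP, 34.1 kcal/mol at B3LYP/6-31G(d), 31.6 kcal/mol at B3LYP-D3(BJ)/6-31G(d), 35.4 kcal/mol at PBE0-D3(BJ)/def2-SVP and 37.7 kcal/mol at ωB97M-V/def2-TZVP. We take each method in turn against the level of the geometries. From B3LYP-D3(BJ)/def2-SVP to B3LYP/6-31G(d)//B3LYP-D3(BJ)/def2-SVP the barrier, counted from the reactant at its lowest located minimum, rises by 1.3 kcal/mol; both barriers are in electronic energy in the gas phase. From B3LYP-D3(BJ)/def2-SVP to B3LYP-D3(BJ)/6-31G(d)//B3LYP-D3(BJ)/def2-SVP the barrier, counted from the reactant at its lowest located minimum, falls by 1.2 kcal/mol; both barriers are in electronic energy in the gas phase. From B3LYP-D3(BJ)/def2-SVP to PBE0-D3(BJ)/def2-SVP//B3LYP-D3(BJ)/def2-SVP the barrier, counted from the reactant at its lowest located minimum, rises by 2.6 kcal/mol; both barriers are in electronic energy in the gas phase.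

That leaves the question of where the step leads. We note a 2.2 kcal/mol reaction energy in electronic energy between the minima at the two ends of the path at B3LYP-D3(BJ)/def2-SVP in the gas phase. The step ends with a -10.2 kcal/mol reaction energy in electronic energy between the minima at the two ends of the path at ωB97M-V/def2-TZVP//B3LYP-D3(BJ)/def2-SVP in the gas phase.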